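The reaction is `C/[N:8]=[NH+:7]\[C-:1](C)O.C[CH3:5]>>C[NH:8][NH:7][C:1](C)(O)[CH2:5]C`. In `C/[N:8]=[NH+:7]\[C-:1](C)O` the carbon C1 carries a formal negative charge, a methyl group and a hydroxyl group, and it is bonded to N7. N7 carries a hydrogen and the formal positive charge and is doubly bonded to N8, which bears a methyl group. The other molecule, `C[CH3:5]`, offers a methyl carbon C5 with its hydrogen H5 and a methyl group next to it.

Which bonds have to change to reach `C[NH:8][NH:7][C:1](C)(O)[CH2:5]C`? C1-C5 forms, N8-H5 forms, and C5-H5 breaks. The two ends of the three-atom chain C1, N7, N8 thus take up the two atoms of one carbon-hydrogen bond, all in the same step, and neither formal charge is left in the drawn product.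

Where do the geometries come from? The saddle point and the minima on both sides of it were optimised at B3LYP-D3(BJ)/def2-SVP in the gas phase; each further level is a single point on those geometries.

How high is the barrier at the level of the geometries? A convention comes in here: unless something else is named, an energy here is an electronic energy at B3LYP-D3(BJ)/def2-SVP in the gas phase, and a barrier is counted from the separated molecules. The optimised structures yield a 30.0 kcal/mol barrier in electronic energy above the separated molecules at B3LYP-D3(BJ)/def2-SVP in the gas phase.

What does the level named next give, with the same basis set? The single points lead to a 36.2 kcal/mol barrier in electronic energy above the separated molecules at B3LYP/def2-SVP//B3LYP-D3(BJ)/def2-SVP in the gas phase. As for the shift, set against B3LYP-D3(BJ)/def2-SVP, B3LYP/def2-SVP//B3LYP-D3(BJ)/def2-SVP raises the barrier, counted from the separated molecules, by 6.3 kcal/mol, both in electronic energy in the gas phase.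

What comes out at the next level, which has another basis set as well? On those geometries the calculation finds a 33.0 kcal/mol barrier in electronic energy above the separated molecules at M06-2X/def2-TZVP//B3LYP-D3(BJ)/def2-SVP in the gas phase. In the comparison, set against B3LYP-D3(BJ)/def2-SVP, M06-2X/def2-TZVP//B3LYP-D3(BJ)/def2-SVP raises the barrier, counted from the separated molecules, by 3.1 kcal/mol, both in electronic energy in the gas phase.

And at the remaining level? There the step has a 31.6 kcal/mol barrier in electronic energy above the separated molecules at ωB97M-V/def2-TZVP//B3LYP-D3(BJ)/def2-SVP in the gas phase. For this one, set against B3LYP-D3(BJ)/def2-SVP, ωB97M-V/def2-TZVP//B3LYP-D3(BJ)/def2-SVP raises the barrier, counted from the separated molecules, by 1.6 kcal/mol, both in electronic energy in the gas phase.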